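`CS[CH:2]=[C:3]=O.Fc1cc(F)cc([CH:8]=[O:7])c1`

The ketene carries a methylsulfanyl group and one hydrogen on its terminal carbon C2, and next to that carbon stands C3, which bears the ketene oxygen through a double bond and has no other substituent. The aldehyde has a hydrogen and a phenyl ring directly on its carbonyl carbon C8; that ring bears two fluorine atoms, both meta to the point of attachment. O7 is the aldehyde oxygen, joined to C8 by a double bond. The reaction as drawn links these two molecules: `CS[CH:2]=[C:3]=O.Fc1cc(F)cc([CH:8]=[O:7])c1>>CS[C@H:2]1[C:3](=O)[O:7][C@@H:8]1c1cc(F)cc(F)c1`. Reading across the arrow, the sulfur and its hydrogen neighbour stay on C2, the aryl ring and the aldehyde hydrogen stay on C8, and the oxygen on C3 remains a carbonyl oxygen. The product is a four-membered lactone ring of three carbons and one oxygen, with a carbonyl group on one ring carbon. Every atom of both reactants is kept, so the change is an addition with nothing lost. Two bonds form, C2-C8 and C3-O7. The ketene bond C2-C3 drops to a single bond, and the aldehyde bond C8-O7 drops to a single bond. C2 and C8 are stereocentres in the product, which is drawn with a defined configuration at each. This whole change is one computed step, running from the complex of the two molecules over one saddle point to the lactone. Energies are electronic, at B3LYP-D3(BJ)/def2-SVP; the barrier is counted from the complex of the two partners; each number in a solvent rests on single points at the gas-phase geometries and is set against the gas phase; 0.5 kcal/mol or less counts as about the same. For this step the calculation gives a barrier of 17.3 kcal/mol in the gas phase. Acetonitrile lowers the barrier by 1.8 kcal/mol in the conductor-like model and lowers it by 2.2 kcal/mol in SMD. Toluene lowers the barrier by 0.8 kcal/mol in the conductor-like model and lowers it by 0.7 kcal/mol in SMD. In the conductor-like model the barrier comes out 1.0 kcal/mol lower in acetonitrile than in toluene. By charge is meant the IAO charge. The labelled atoms are the ketene carbons C2 and C3, the aldehyde carbon C8 and the aldehyde oxygen O7; at them C2-C8 and C3-O7 form, C2-C3 drops to a single bond and C8-O7 drops to a single bond. At the transition state the labelled atoms bear 0.18 e less charge, signs aside, than at the reactant end of the path. In every 100 steps computed alike whose labelled atoms bear over 0.10 e less charge, signs aside, at the transition state, acetonitrile in the conductor-like model lowers the barrier in 31, raises it in 33 and leaves it about the same in 36: this step belongs to the 31 with the lower barrier; in SMD acetonitrile lowers this step's barrier.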